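I begin with the drawing.

`[CH2:3]1[CH2:8][CH:2]([CH2:1][CH2:4][N:7]1[c:6]1[n:9]c2ccc(CC)cc2cc1-c1nc(no1)C)[NH:5][C@H]1COCC1`

I enter at the ethyl group on the benzene half of the quinoline. I cross the fused bond into the pyridine half and meet N9. C6 sits beside N9, and the neighbouring ring carbon carries the methyl oxadiazole. C6 is bonded to N7, and there the piperidine starts. I trace it: C3-C8-C2-C1-C4-N7. That loop is the moving part. The step is a piperidine ring passing out of its chair. C2 carries N5, and N5 carries the tetrahydrofuran ring. N5 on C2 is equatorial in the starting chair. Behind structures and energies stands a neural network potential, OrbMol v2. I hold those results back for now and set down the forecast first.

The forecaster began from the familiar saturated ring, with its usual climb to a barrier and a twist-boat lying well above the chair. N7 shared its lone pair with the electron-poor quinoline, the forecaster reasoned, and a flatter nitrogen with shorter bonds trimmed the torsional cost at that end of the ring. Against that, the oxadiazole beside C6 crowded the piperidine and forced N7 partly out of conjugation, while C3 and C4 pressed against that neighbour and N9; these contacts changed little as the ring distorted, though the top of the barrier might carry a small penalty. The amino group N5 on C2 was judged to stay pseudo-equatorial in the twist-boat, paying only minor gauche contacts with C8 and C1. The tetrahydrofuran arm was remote and free to relax, and any weak contact from the hydrogen on N5 across the ring promised little, with the lone pair of N7 already shared. The forecaster therefore settled on a barrier slightly below that of the parent ring and a twist-boat about as far above the chair as in the parent ring.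

Now I open the calculation. The two minima are a chair and a twist-boat. Numbers mean gas-phase electronic energy, counted from the starting form. The path climbs to a saddle point 9.0 kcal/mol above the start. The path began from a single starting conformer. The forecast of 9.8 kcal/mol for the barrier turned out 0.8 kcal/mol too high. Counted from the start, the final form is 3.6 kcal/mol higher. The guess for the end minus the start, 5.0 kcal/mol, proved 1.4 kcal/mol too high. The twist-boat holds a barrier of 5.4 kcal/mol for the way back.

Next I read the geometry along the path. The total pucker of the ring moves from 0.56 Å through 0.58 Å at the top of the barrier to 0.77 Å. At the top of the barrier the total of the bond angles around N7 comes to 359°; it is about 350° in the chair and about 355° in the twist-boat. The tilt about C6-N7, counted from flat, is about 20° at the top of the barrier. That is my whole path, from chair to twist-boat. The potential was built to copy ωB97M-V with def2-TZVPD. I stop my reading at the twist-boat. The inverted chair lies beyond this step and was not calculated.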